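Exam question: how far does the barrier of this step differ from level to level when the structures are left as they are?

The ring of atoms in which the bonds change has five members at the saddle point of `C/[N+:8]([O-:2])=[CH:3]/c1cccs1.C1C[CH:1]=[CH:7]1>>C[N:8]1[O:2][C@H:1]2CC[C@H:7]2[C@@H:3]1c1cccs1`: C3, N8, O2, C1 and C7. As drawn, from left to right, this step is a 1,3-dipolar cycloaddition of a nitrone to an alkene.

The structures show what has to happen. In `C/[N+:8]([O-:2])=[CH:3]/c1cccs1`, C3 carries the thiophene ring and is double-bonded to N8. N8 carries a methyl group and the positive formal charge, and O2 on N8 carries the negative one. In `C1C[CH:1]=[CH:7]1`, C7 and C1 are the two alkene carbons of a four-membered ring. Two bonds form, C3-C7 and O2-C1. C3-N8 drops to a single bond, and so does C7-C1. In the product `C[N:8]1[O:2][C@H:1]2CC[C@H:7]2[C@@H:3]1c1cccs1`, the four-membered ring still stands, and N8 and O2 carry no formal charge. The saddle point is endo: the rest of the ring that holds C7 and C1 points to the side of N8.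

The saddle point and the minima on both sides were optimised at B3LYP-D3(BJ)/def2-SVP in the gas phase. Each other level is a single point on those structures. What does going to M06-2X/def2-TZVP do to the barrier? What does going to ωB97X-D/def2-SVP do? And how high is the barrier at each of the three?

Unless something else is named, an energy here is an electronic energy at B3LYP-D3(BJ)/def2-SVP in the gas phase and a barrier is counted from the complex of the two partners. Now the shifts, in the order just named. For the first single point, with B3LYP-D3(BJ)/def2-SVP as the reference, M06-2X/def2-TZVP//B3LYP-D3(BJ)/def2-SVP gives a barrier, counted from the complex of the two partners, that is 3.1 kcal/mol higher, in electronic energy in the gas phase. For the second, with B3LYP-D3(BJ)/def2-SVP as the reference, ωB97X-D/def2-SVP//B3LYP-D3(BJ)/def2-SVP moves the barrier, counted from the complex of the two partners, by no more than 0.7 kcal/mol, in electronic energy in the gas phase: the two values count as about the same.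

Next come the barriers themselves. The optimised structures have a barrier of 21.5 kcal/mol in electronic energy above the complex of the two partners at B3LYP-D3(BJ)/def2-SVP in the gas phase. The first single point yields a barrier of 24.6 kcal/mol in electronic energy above the complex of the two partners at M06-2X/def2-TZVP//B3LYP-D3(BJ)/def2-SVP in the gas phase. The second single point yields a barrier of 22.2 kcal/mol in electronic energy above the complex of the two partners at ωB97X-D/def2-SVP//B3LYP-D3(BJ)/def2-SVP in the gas phase.

One question remains: what separates the two ends of the path at each level? The calculation arrives at a reaction energy that comes to -18.6 kcal/mol in electronic energy between the minima at the two ends of the path at B3LYP-D3(BJ)/def2-SVP in the gas phase. The first single point brings a reaction energy that comes to -24.3 kcal/mol in electronic energy between the minima at the two ends of the path at M06-2X/def2-TZVP//B3LYP-D3(BJ)/def2-SVP in the gas phase. The second brings a reaction energy that comes to -27.4 kcal/mol in electronic energy between the minima at the two ends of the path at ωB97X-D/def2-SVP//B3LYP-D3(BJ)/def2-SVP in the gas phase.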